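Bonds made and broken in `C[Se@@:9](=[O:5])[CH2:4][CH2:7]c1ccc(OC(F)(F)F)cc1>>C[Se:9][OH:5].FC(F)(F)Oc1ccc([CH:7]=[CH2:4])cc1`: H7-O5 forms, H7-C7 and C4-Se9 break, and C7-C4 rises to a double bond. The step drawn here, read from left to right, is a selenoxide syn elimination.

Left side, one molecule: `C[Se@@:9](=[O:5])[CH2:4][CH2:7]c1ccc(OC(F)(F)F)cc1`. Three partners sit on the selenium Se9: a methyl group, O5 through a double bond, and the methylene carbon C4. Se9 is drawn with a defined configuration, and the selenium on the right side carries no such mark. C4 is joined to C7, another methylene carbon, which holds H7, one further hydrogen and the aryl ring. H7 and Se9 therefore stand on neighbouring carbons. The ring is a six-membered benzene ring, with C7 on one ring carbon and a trifluoromethoxy group on the ring carbon opposite, para to it. The oxygen of that group links the ring to a carbon bearing three fluorines.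

Right side, two separate molecules. One is `C[Se:9][OH:5]`, a small selenium compound in which Se9 holds the methyl group and a single bond to O5, and O5 holds the former H7 as a hydroxyl hydrogen. The other is `[CH2:4]=[CH:7]c1ccc(OC(F)(F)F)cc1`, an aryl alkene with the same para trifluoromethoxy ring. C7 and C4 are its two alkene carbons: C7 stands on the ring and bears one hydrogen, and C4 is a terminal methylene end with two hydrogens.

The comparison is of electronic energies in the gas phase; by reaction energy is meant the difference between the separate, relaxed molecules of the two sides; one set of geometries, optimised at B3LYP-D3(BJ)/def2-SVP, serves both levels. The reaction energy of this step is -5.6 kcal/mol at B3LYP/def2-SVP, 1.8 kcal/mol at B3LYP-D3(BJ)/def2-SVP: a shift of +7.4 kcal/mol; the two levels give the reaction energy opposite signs. Among the 99 steps counted for this class, the same change of level shifts the reaction energy by +8.2 kcal/mol in the median, by +6.4 kcal/mol to +11.7 kcal/mol in eight of ten; this step is among those counted and lies inside that span. For a further step of this class, add 8.2 kcal/mol to the value at B3LYP/def2-SVP, and the result estimates that step's reaction energy at B3LYP-D3(BJ)/def2-SVP, with a margin of 3.5 kcal/mol, that span's farthest reach from its median; what the margin covers is the shift's spread among the counted steps, not the error of either level. Applied to this step, the rule turns -5.6 kcal/mol into 2.6 kcal/mol (plus 8.2 kcal/mol), against 1.8 kcal/mol at B3LYP-D3(BJ)/def2-SVP, 0.8 kcal/mol away, inside the margin.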